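The five-membered ring of `CC[n:3]1[n:9][c:2](CC(C)C)[o:5][c:1]1=O` carries an ethyl group on N3, an isobutyl group on C2 and an exocyclic carbonyl oxygen on C1, while N9 and O5 are the two unsubstituted ring atoms. The two products are `CC[N-:3][N+:9]#[C:2]CC(C)C` and `O=[C:1]=[O:5]`. The step drawn here, read from left to right, is a loss of carbon dioxide from a 1,3,4-oxadiazol-2(3H)-one to a nitrile imine. Around the ring, N3 is bonded to N9, N9 to C2, C2 to O5, O5 to C1 and C1 back to N3, with C2-N9 drawn as a double bond. Two ring bonds break, C2-O5 and N3-C1, and these two share no atom, which divides the ring into two fragments. In the fragment made of C1 and O5, C1-O5 rises to a double bond, and C1 becomes the central carbon of carbon dioxide. The fragment made of N3, N9 and C2 is an open chain in which C2-N9 is drawn as a triple bond. In that chain N9 bears a formal positive charge, and N3, bonded to N9 and the ethyl group, bears a formal negative charge. As its zero a barrier has the reactant at its lowest located minimum; the barriers told here are electronic energies, all at B3LYP-D3(BJ)/def2-SVP; every structure stays as optimised in the gas phase; a solvent model changes the energy alone. This step has a barrier of 53.3 kcal/mol in the gas phase and one of 50.4 kcal/mol in a conductor-like polarizable continuum model of toluene; that makes a shift of -2.9 kcal/mol. Across the 111 steps counted in this class, eight of ten shifts lie from -2.8 kcal/mol to -1.4 kcal/mol, around a median of -2.1 kcal/mol; this step, itself counted, lies below that span. When a further step of the class is taken up, the barrier in the conductor-like model of toluene is estimated as the one in the gas phase less 2.1 kcal/mol, in most cases within 0.7 kcal/mol (so far does the span reach from its median); such a margin leaves the continuum model's own error aside. With this step's own numbers the rule reads 53.3 kcal/mol less 2.1 kcal/mol, or 51.2 kcal/mol, beside 50.4 kcal/mol computed in the conductor-like model of toluene; the two lie 0.8 kcal/mol apart, outside the margin; with nothing taken off the gap would be 2.9 kcal/mol.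

How often such an estimate holds was counted on some computed cases of the class; for further cases it may hold less often.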